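Let us start with what the drawing shows. In `C[C-:5]=[N+:7]=[N:1]N` the carbon C5 bears a methyl group and a formal negative charge, the central nitrogen N7 bears the formal positive charge, and the terminal nitrogen N1 bears an amino group. In `N[C:8]#[CH:9]` the carbon C8 bears an amino group, while C9 is the end of the triple bond that holds only a hydrogen.

Now we look at the product, `C[c:5]1[c:8](N)[cH:9][n:1](N)[n:7]1`. The methyl-bearing carbon is joined to the amino-bearing carbon, so C8-C5 forms. The substituted nitrogen is joined to the unsubstituted alkyne end, so N1-C9 forms. Two new bonds in the same step, and at the saddle point the reacting atoms C5, N7, N1, C9 and C8 make up a ring of five atoms.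

What remains open from the drawing is the height of the climb. How high is the barrier, and how does that number move when we keep the structures and change the level? We need a convention here: energies are given in electronic energy at B3LYP-D3(BJ)/def2-SVP in the gas phase, unless something else is named, and a barrier is counted from the separated molecules.

For the geometry's own level the calculation gives a barrier in electronic energy above the separated molecules at B3LYP-D3(BJ)/def2-SVP in the gas phase that comes to 3.4 kcal/mol.

We begin the tour with the nearest relative by name. On the dispersion term, the calculation finds that at B3LYP-D3(BJ)/def2-SVP, in electronic energy, the D3(BJ) dispersion term lowers the barrier, counted from the separated molecules, by 5.2 kcal/mol. What is left there is a barrier in electronic energy above the separated molecules at B3LYP/def2-SVP//B3LYP-D3(BJ)/def2-SVP in the gas phase that comes to 8.7 kcal/mol.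

Next on the board comes a level with another name and another basis set, where the calculation gives a barrier in electronic energy above the separated molecules at M06-2X/def2-TZVP//B3LYP-D3(BJ)/def2-SVP in the gas phase that comes to 8.8 kcal/mol. Set against our starting point, in electronic energy in the gas phase, the change from B3LYP-D3(BJ)/def2-SVP to M06-2X/def2-TZVP//B3LYP-D3(BJ)/def2-SVP raises the barrier, counted from the separated molecules, by 5.4 kcal/mol.

The remaining level gives a barrier in electronic energy above the separated molecules at ωB97M-V/def2-TZVP//B3LYP-D3(BJ)/def2-SVP in the gas phase that comes to 7.4 kcal/mol. Against the geometry's own level, in electronic energy in the gas phase, the change from B3LYP-D3(BJ)/def2-SVP to ωB97M-V/def2-TZVP//B3LYP-D3(BJ)/def2-SVP raises the barrier, counted from the separated molecules, by 4.0 kcal/mol.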